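Bonds to make and break, by atom label, in this step: `O=C(C(F)(F)F)[C:4]#[N+:5][S-:8].C/[N:7]=[CH:3]/CC(F)(F)F>>C[N:7]1[C:4](C(=O)C(F)(F)F)=[N:5][S:8][C@H:3]1CC(F)(F)F`. The step drawn here, read from left to right, is a 1,3-dipolar cycloaddition of a nitrile sulfide to an imine.

Left side, one partner: `O=C([C:4]#[N+:5][S-:8])C(F)(F)F`, built around the three-atom chain C4, N5, S8, with C4 triple-bonded to N5 and S8 at the open end. N5 carries the formal plus charge, S8 the formal minus. C4 has one further neighbour, a carbonyl carbon bearing a trifluoromethyl group. Other partner: `C/[N:7]=[CH:3]/CC(F)(F)F`, with N7 double-bonded to C3. N7 bears a methyl group. C3 bears one hydrogen and a methylene that carries a second trifluoromethyl group.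

Right side: a single molecule, `C[N:7]1[C:4](C(=O)C(F)(F)F)=[N:5][S:8][C@H:3]1CC(F)(F)F`. C4-N7 and S8-C3 are the new bonds. Nothing breaks outright; the other changes are changes of bond order. C4-N5, triple as drawn on the left, drops to a double bond. N7-C3 drops to a single bond.

The product has a five-membered ring. Going round it once: N7 to C4, C4 to N5, N5 to S8, S8 to C3, C3 back to N7. Both formal charges are gone on this side: N5 has two neighbours, S8 has two neighbours, and N7 has three single bonds, to the methyl carbon, C4 and C3. C3 is a drawn stereocentre with four different neighbours: S8, N7, hydrogen and the methylene carbon.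

A reaction energy is the difference between the separate, relaxed molecules of the two sides; electronic energies in the gas phase are used throughout; one set of geometries, optimised at B3LYP-D3(BJ)/def2-SVP, serves both levels. The reaction energy of this step is -47.2 kcal/mol at M06-2X/def2-TZVP, -51.9 kcal/mol at ωB97M-V/def2-TZVP, a shift of -4.7 kcal/mol. Within the class, over 69 counted steps, the median shift is -4.5 kcal/mol, with eight of ten between -5.3 kcal/mol and -3.7 kcal/mol; this step is among those counted and lies inside that span. For a further step in this class, the class's rule gives its reaction energy at ωB97M-V/def2-TZVP as the one at M06-2X/def2-TZVP less 4.5 kcal/mol, give or take 0.8 kcal/mol, that span's farthest reach from its median; the margin is on the shift between the two levels alone, not on how accurate either level is. For this step the rule yields -47.2 kcal/mol less 4.5 kcal/mol, that is -51.7 kcal/mol; the value computed at ωB97M-V/def2-TZVP is -51.9 kcal/mol; 0.2 kcal/mol apart, inside the margin.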